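`C[NH:9][NH:1][CH:3](C)[CH2:4]C`

The ring of reacting atoms at the saddle point of this step has five members: H9, N9, N1, C3 and C4. The reaction as drawn: `C[NH:9][NH:1][CH:3](C)[CH2:4]C>>C/[N:9]=[NH+:1]/[CH-:3]C.C[CH3:4]`. The class of this step gathers steps that start from one molecule, drawn from a public data set and recomputed at one level, in each of which, as here, a carbon-hydrogen bond forms, a carbon-carbon bond breaks, a hydrogen-nitrogen bond breaks and a nitrogen-nitrogen single bond becomes a double bond. The class takes in which changing bonds share an atom and leaves out all else in a structure; in size the members go up to 10 non-hydrogen atoms.

The starting molecule, `C[CH2:4][CH:3](C)[NH:1][NH:9]C`, is a hydrazine with one carbon substituent on each nitrogen, and five carbons and two nitrogens make up its heavy atoms. It carries no formal charge, and every bond in it is drawn single. N9 bears a methyl group, and its one hydrogen is H9. N1 bears one hydrogen and a secondary alkyl group, joined to it through C3. Beyond N1 and C4, C3 holds one hydrogen and a methyl group. C4 is a methylene carbon with a methyl group of its own.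

In the step, N9-H9 breaks and C4-H9 forms. C3-C4 breaks in the same step, and this splits the one molecule into two. C4, with its two hydrogens, its methyl group and now the former H9, is the carbon of ethane, `CC`. In the other product, `C[CH-:3]/[NH+:1]=[N:9]/C`, N1-N9 rises to a double bond, N1 bears a formal positive charge and C3 bears a formal negative charge.

In this class one molecule passes through the saddle point; its barriers here are measured from the minimum at the reactant end of the path, at B3LYP-D3(BJ)/def2-SVP, on that level's own geometries and harmonic frequencies, the gas ideal at 1 atm, 298.15 K. A free energy of activation holds more than the electronic barrier: the changes in zero-point energy and thermal enthalpy, and the entropy change times minus the temperature. The electronic barrier of this step, 67.0 kcal/mol, becomes 61.2 kcal/mol in free energy: the correction amounts to -5.8 kcal/mol. One molecule keeps its translation and nearly all its rotation: the entropy term alone comes to -0.7 kcal/mol. Over 51 counted steps of the class: a median correction of -5.5 kcal/mol, -6.5 kcal/mol to -4.6 kcal/mol for four in five; this step's correction lies inside that range. With only the electronic barrier of a further step in hand: take off 5.5 kcal/mol, keep 1.0 kcal/mol as margin; at least four of five counted steps lay inside. Tried on this step: 67.0 kcal/mol with 5.5 kcal/mol taken off comes to 61.5 kcal/mol; the calculation gives 61.2 kcal/mol: 0.3 kcal/mol off, inside the margin. This step's electronic barrier is better taken from ωB97M-V/def2-TZVP, which on the same geometries gives 75.0 kcal/mol.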